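What could the forecaster see, and what stayed hidden from it? It had the structures, the bonds that change, the level and the medium, and it had no calculated number at all. You start from the same place, so here is the reaction as drawn: `C[C:8](C)=[NH:9].N[N:1]([NH2:3])[CH3:4]>>N[N:1]=[CH2:4].C[C:8](C)([NH2:9])[NH2:3]`. Partner A is `C[C:8](C)=[NH:9]`, which bears C8 and N9, and partner B is `[CH3:4][N:1](N)[NH2:3]`, which bears N1, N3, C4 and H4.

Read the drawing with me. In partner B, C4 is a methyl carbon on N1, and N1 also bears N3 and one further amino group. In partner A, C8 carries two methyl groups and a double bond to N9. What has to happen? N3-C8 and H4-N9 form, while C4-H4 and N1-N3 break. C8-N9 drops to a single bond, and C4-N1 rises to a double bond. The six atoms N1, N3, C8, N9, H4 and C4 make up the ring of the transition state.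

What would you expect from that alone? The forecaster pictured H4 as hydridic and bound for a basic N9, a mistaken pairing since a basic nitrogen takes up a proton and not a hydride, and it pictured N3 as a nucleophilic amino nitrogen bound for an electrophilic C8. The forecaster reasoned that two bonds breaking at once should cost dear, and that the weak N1-N3 bond and the polarity match it had pictured should temper the barrier. The forecaster reasoned that forming a carbon-nitrogen bond, a nitrogen-hydrogen bond and a pi bond would pay for breaking a carbon-hydrogen bond and a weak nitrogen-nitrogen bond, mistakenly leaving out the C8-N9 pi bond that is also lost. It concluded that the step should be moderately exothermic and that the transition state should be central. The forecaster expected N1-N3 to be stretched further in relative terms than C4-H4.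

Now to the calculation, and how high is the climb? Unless something else is named, an energy here is an electronic energy at ωB97M-V/def2-TZVP on geometries from B3LYP-D3(BJ)/def2-SVP in the gas phase, and a barrier is counted from the separated molecules. Take the partners first: what does bending them cost, and what comes back as they interact? The 26.9 kcal/mol of electronic energy to distort partner A, the 35.2 kcal/mol of electronic energy to distort partner B and the electronic interaction energy of -11.1 kcal/mol between them add up to the barrier of 51.0 kcal/mol in electronic energy above the separated molecules at B3LYP-D3(BJ)/def2-SVP in the gas phase. The climb itself comes to a 61.6 kcal/mol barrier in electronic energy above the separated molecules at ωB97M-V/def2-TZVP//B3LYP-D3(BJ)/def2-SVP in the gas phase. The blind forecast of 35.0 kcal/mol for the barrier in electronic energy above the separated molecules at ωB97M-V/def2-TZVP//B3LYP-D3(BJ)/def2-SVP in the gas phase came out 26.6 kcal/mol too low.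

Which pair of frontier orbitals lies closer? The gap from the HOMO of partner B to the LUMO of partner A at B3LYP-D3(BJ)/def2-SVP, 6.2 eV, is smaller than the gap from the HOMO of partner A to the LUMO of partner B at B3LYP-D3(BJ)/def2-SVP, 8.1 eV.

Let us go to the geometry, beginning with the bond that gives up H4, with C4-H4 measuring 1.10 Å at the reactant end of the path and C4-H4 measuring 1.18 Å at the transition state. The forecast of 1.32 Å for C4-H4 came out 0.14 Å too long.

The nitrogen-nitrogen bond goes from N1-N3 measuring 1.42 Å at the reactant end of the path to N1-N3 measuring 1.93 Å at the transition state. For this bond, the forecast of 1.95 Å for N1-N3 came out 0.02 Å too long, which counts as a hit.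

And the two bonds that form? The optimised structure has N3-C8 measuring 1.64 Å and H4-N9 measuring 1.66 Å. Set these beside N3-C8 measuring 1.50 Å at the product end of the path and H4-N9 measuring 1.03 Å.

What motion carries the system across? The structure has a single imaginary frequency of 698i cm-1, and of the stretching of the four forming and breaking bonds in the imaginary mode, H4-N9 makes up 37%.

How far has each bond travelled? To answer that you need a yardstick: by bond order is meant the Wiberg bond order in the IAO basis, at B3LYP-D3(BJ)/def2-SVP. Look at the two bonds that form: the bond order of N3-C8 at the transition state, 0.72, is larger than that of H4-N9, 0.22. Among the two that break, the bond order of C4-H4 at the transition state, 0.71, is larger than that of N1-N3, 0.54. Turned into progress, N3-C8 has covered 76% of the way to its product bond order at the transition state, while H4-N9 has covered 25% of the way to its product bond order. On the breaking side, C4-H4 has covered 26% of the way to its product bond order, and N1-N3 has covered 47% of the way to its product bond order. On average the four forming and breaking bonds stand at 43% of their change in bond order, with a synchronicity of 0.73 at the transition state. The path runs in one stage.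

That leaves the look of the structure as a whole. The blind forecast that the transition state would be central holds: the saddle point is central.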